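The forecaster had the two reactants `C[N:5]=[CH2:3]` and `[H]/N=[CH:6]\[NH2:2]`, the product `[H]/N=[CH:6]\[N:5](C)[CH2:3][NH2:2]`, and the list of bonds that change. It had no geometry of the saddle point and no energy. From the drawn structures the bookkeeping is plain. C3-N2 forms and N5-C6 forms, while N2-C6 breaks. The imine bond C3-N5 drops to a single bond. The four reacting atoms N5, C6, N2 and C3 make up a four-membered ring at the transition state, and the product side is one molecule.

The forecaster reasoned that the lone pair of N5 would attack C6 as the natural opening event. It thought that C6 would accept this attack readily, and that the other nitrogen on C6 could take up negative charge. The new bond N5-C6 was therefore expected to be short at the transition state. The reach of N2 toward C3 was expected to be much less developed, so that C3-N2 should still be long there. On the height of the barrier, the forecaster argued that N2-C6 would carry some double-bond character and should cost extra to break. It also held that the two nitrogen lone pairs could stand in for pi electrons, which should ease the exchange. The forecaster judged that a small ring and a strong bond to be broken would still keep the barrier up. With one new bond expected to be almost made and the other partly made, the forecaster concluded that the transition state should be central.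

The geometry comes before the energies. At the saddle point the calculation gives C3-N2 at 1.67 Å and N5-C6 at 1.99 Å and N2-C6 at 1.58 Å at the transition state. Of the two new bonds, C3-N2 at the transition state, 1.67 Å, is shorter than N5-C6, 1.99 Å. For the electronic side of the same picture, the bond orders are of Wiberg's kind, in the IAO basis and the charges are IAO charges, at B3LYP-D3(BJ)/def2-SVP on the data set's geometries. The calculation gives a bond order of 0.70 for C3-N2 at the transition state and a bond order of 0.39 for N5-C6, beside a bond order of 0.79 for N2-C6. For the imine bond it gives a bond order of 1.24 for C3-N5. On how far each new bond has come: C3-N2 has made 66% of its change in bond order, and N5-C6 has made 34% of its change in bond order. N2-C6 has made 33% of its change in bond order. Across the ring, the three forming and breaking bonds have made 45% of their change in bond order on average.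

For the energies a convention is needed: barriers are counted from the separate reactants, each as the data set optimised it on its own; unless something else is named they are given in electronic energy, in the gas phase, at B3LYP-D3/TZVP. The energies are the RGD1 data set's own, at B3LYP-D3/TZVP; the set assigned the saddle point to this reaction with a trained classifier and reports no path followed from it at a DFT level; bond orders and charges are ours, at B3LYP-D3(BJ)/def2-SVP on the data set's geometries. The calculation gives a 52.9 kcal/mol barrier in electronic energy at B3LYP-D3/TZVP in the gas phase (above the separate reactants, each as the data set optimised it on its own). For the balance of the two sides it gives a reaction energy of -16.4 kcal/mol in electronic energy at B3LYP-D3/TZVP in the gas phase (between the molecules of the two sides, each as the data set optimised it on its own). The way back has a reverse barrier of 69.3 kcal/mol in electronic energy at B3LYP-D3/TZVP in the gas phase (above the product as the data set optimised it on its own).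

The verdicts can now be taken item by item. On the bond from the amino nitrogen to the imine carbon: the blind forecast of 2.10 Å for C3-N2 at the transition state came out 0.43 Å too long. On the bond from the imine nitrogen to the amidine carbon: the forecast of 1.70 Å for N5-C6 came out 0.29 Å too short. On the position of the saddle point: the blind forecast that the transition state would be central holds: the transition state is central. On the height: the blind forecast of 32.0 kcal/mol for the barrier in electronic energy at B3LYP-D3/TZVP in the gas phase (above the separate reactants, each as the data set optimised it on its own) came out 20.9 kcal/mol too low.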